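`C/[N:8]=[N+:3](\C)[N-:1]C1CC1.FC[C:7]#[CH:6]>>C[N:8]1[N:3](C)[N:1](C2CC2)[C:7](CF)=[CH:6]1`

`CC(=O)[N-:1]/[N+:3](C)=[N:8]/C.FC[C:7]#[CH:6]>>CC(=O)[N:1]1[N:3](C)[N:8](C)[CH:6]=[C:7]1CF`

The two reactions drawn here belong to one class: read from left to right, each is a 1,3-dipolar cycloaddition of an azimine to an alkyne.

Common to the cyclopropyl member and the acetyl member are the alkyne and the chain of three nitrogen atoms. In this chain, N3 stands in the middle and carries a methyl group and a formal positive charge; N8 carries a methyl group and is double-bonded to N3; N1 carries a formal negative charge. The alkyne is terminal: C6 bears a hydrogen atom, and C7 bears a fluoromethyl group. Two bonds form, N8-C6 and N1-C7, and no bond breaks as drawn. N8-N3 drops to a single bond, and C6-C7, triple in the alkyne, drops to a double bond. The one group that is changed stands on N1: a cyclopropyl ring joined through one of its carbon atoms in the cyclopropyl member, an acetyl group joined through its carbonyl carbon in the acetyl member. This group therefore sits directly on an atom that gains a bond. Each product is a neutral ring of five atoms, N1, N3, N8, C6 and C7, and every substituent stays on the atom that carries it in the reactants.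

The energies at both levels rest on the geometries optimised at B3LYP-D3(BJ)/def2-SVP; either member's barrier starts from the separated molecules; two barriers that lie 1.0 kcal/mol or less apart count as too close to call; electronic energy and the gas phase apply to every barrier here. The barriers at M06-2X/def2-TZVP are 12.9 kcal/mol for the cyclopropyl member and 8.9 kcal/mol for the acetyl member, a gap of 4.0 kcal/mol with the acetyl member as the lower. At ωB97M-V/def2-TZVP, the cyclopropyl member has a barrier of 12.4 kcal/mol and the acetyl member one of 7.7 kcal/mol; the gap is 4.7 kcal/mol, and the lower barrier is the acetyl member's. The barriers move by -0.5 kcal/mol for the cyclopropyl member and by -1.2 kcal/mol for the acetyl member between M06-2X/def2-TZVP and ωB97M-V/def2-TZVP; the gap, the acetyl member's barrier less the cyclopropyl member's, goes from -4.0 kcal/mol to -4.7 kcal/mol: a move of 0.7 kcal/mol. For the 570 pairs counted in this class, which 377 reactions make up, the same change of level moves a barrier by 1.0 kcal/mol in the median and a pair's gap by 0.4 kcal/mol, sizes without sign; eight of ten gaps move by 0.8 kcal/mol or less; of the 402 pairs whose gap is called at M06-2X/def2-TZVP, the order at ωB97M-V/def2-TZVP is the same in 358, the reverse in none and too close to call in 44; this pair is one of those counted. As for a further pair of this class, what the gap is at M06-2X/def2-TZVP serves as the estimate at ωB97M-V/def2-TZVP, and eight of ten stay within 0.8 kcal/mol of that; a barrier by itself moves by 1.0 kcal/mol in the median, at least twice as far as a gap (0.4 kcal/mol); how true either level is lies outside these numbers. With 0.7 kcal/mol, the move of this pair's gap lies within the allowance of 0.8 kcal/mol; the order of the two holds, with the acetyl member the lower at M06-2X/def2-TZVP as at ωB97M-V/def2-TZVP.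

How often such an estimate holds was counted on some computed cases of the class; for further cases it may hold less often.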